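`C[C:3]#[N+:8][O-:7].CC[C:9](C)=[S:4]`

I start with the ring: five atoms, C3, N8, O7, C9 and S4, brought together in `C[C:3]#[N+:8][O-:7].CC[C:9](C)=[S:4]>>CC[C@@:9]1(C)[O:7][N:8]=[C:3](C)[S:4]1`. Two bonds form here, C3-S4 and O7-C9. S4-C9 drops to a single bond. C3-N8, drawn triple in `C[C:3]#[N+:8][O-:7]`, is drawn double in the product. N8 carries a formal plus charge and O7 a formal minus charge in that reactant, and both atoms are neutral in the ring. Good, the bookkeeping is done.

Now the one change. In the methyl member, C3 carries a methyl group. Beside it I set `[CH:3]#[N+:8][O-:7].CC[C:9](C)=[S:4]>>CC[C@@:9]1(C)[O:7][N:8]=[CH:3][S:4]1`, the hydrogen member, where C3 carries hydrogen. The partner `CC[C:9](C)=[S:4]` is identical in both. The group that varies therefore sits directly on a ring atom, and that atom gains a bond, C3-S4.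

I write down what is open. What does the swap do to the barrier? How far has C3-S4 come at each transition state? What about O7-C9, where neither atom is bonded to C3? How evenly do the two new bonds grow? Where does each step end?

The barrier comes first, and I fix my energies now: unless something else is named, an energy here is an electronic energy at ωB97M-V/def2-TZVP on geometries from B3LYP-D3(BJ)/def2-SVP in the gas phase, and a barrier is counted from the separated molecules. Going from the hydrogen member to the methyl member lowers the barrier in electronic energy above the separated molecules at ωB97M-V/def2-TZVP//B3LYP-D3(BJ)/def2-SVP in the gas phase by 2.5 kcal/mol, from 5.7 kcal/mol to 3.2 kcal/mol.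

Next I look inside each transition state. For the bonds, by bond order is meant the Wiberg bond order in the IAO basis, at B3LYP-D3(BJ)/def2-SVP. I go to C3-S4, the bond at the carbon with the group, and then to O7-C9. The two members are about the same in the mean share of their change in bond order that the two forming bonds have made, the share of its change in bond order that C3-S4 has made and the share of its change in bond order that O7-C9 has made, all at the transition state.

I stay with the methyl member for a moment and put its two new bonds against each other. C3-S4 and O7-C9 are about equally far along at the transition state of the methyl member. Now both members again, on evenness. The synchronicity at the transition state of the methyl member, 0.99, is larger than that at the transition state of the hydrogen member, 0.90. And where do the saddle points sit on the path? The transition state is early in both members.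

On to the end of each step. The products are `CC[C@@:9]1(C)[O:7][N:8]=[C:3](C)[S:4]1` and `CC[C@@:9]1(C)[O:7][N:8]=[CH:3][S:4]1`. Each is a five-membered ring with C3-N8 as its one double bond. I compare their energies with the starting molecules. The reaction energy in electronic energy between the separate, relaxed molecules of the two sides at ωB97M-V/def2-TZVP//B3LYP-D3(BJ)/def2-SVP in the gas phase for the hydrogen member, -48.3 kcal/mol, and that for the methyl member, -48.5 kcal/mol, are about the same.

One check remains. How do the two barriers look on the functional that built the geometries? There, the barrier in electronic energy above the separated molecules at B3LYP-D3(BJ)/def2-SVP in the gas phase for the methyl member, -0.4 kcal/mol, is lower than that for the hydrogen member, 1.7 kcal/mol.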